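`COC(=O)[C:5]1=[CH:6][C@@H:1]2C[C@H](NC(C)=O)[C@H:3]1[O:4][C:8]2=O`

Notes to self, reading off the drawing. C5 carries the methyl ester group and has a double bond to C6. C6 is a ring carbon with one hydrogen, and it is joined to C1. C3 is joined to C5 and carries O4. The ring carbon beside C3 holds the acetamido group, and a methylene links that carbon to C1. C8 is the carbonyl carbon of the lactone, bonded to both C1 and O4. The reactant is bicyclic: a six-membered carbon ring spanned by a lactone bridge.

The step as drawn: `COC(=O)[C:5]1=[CH:6][C@@H:1]2C[C@H](NC(C)=O)[C@H:3]1[O:4][C:8]2=O>>COC(=O)[C:5]1=[CH:3][C@@H](NC(C)=O)C[CH:1]=[CH:6]1.O=[C:8]=[O:4]`.

The step drawn here, read from left to right, is a retro-Diels-Alder loss of carbon dioxide from the bicyclic adduct of a 2-pyrone and an alkene.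

Two bonds break, C1-C8 and C3-O4. C8 and O4 leave with the carbonyl oxygen as carbon dioxide, so O4-C8 rises to a double bond. In the ring, C1-C6 rises to a double bond, C5-C3 rises to a double bond, and C6-C5 drops to a single bond.

The forecaster reasoned that C3-O4 would lengthen first because breaking it should develop partial positive character at C3. It thought that C1-C8 would be harder to stretch early. The forecaster expected one transition state with no intermediate on the way. The forecaster reasoned that the transition state should come early because the products should lie downhill. The forecaster argued that the ester on C5 should lower the barrier by stabilising the developing charge separation, but that premise is probably mistaken: the ester withdraws electrons and would tend to destabilise positive charge at the neighbouring C3.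

Now along the path. Barriers are counted from the minimum at the reactant end of the path; unless something else is named they are given in electronic energy, in the gas phase, at B3LYP-D3(BJ)/def2-SVP. The bond orders are of Wiberg's kind, in the IAO basis and the charges are IAO charges.

The two bonds to watch are C1-C8 and C3-O4. At 1% of the stretch of the path in which the bonds change the electronic energy at B3LYP-D3(BJ)/def2-SVP in the gas phase is 9.6 kcal/mol above the minimum at the reactant end of the path, with C1-C8 at 1.54 Å (bond order 0.91), C3-O4 at 1.59 Å (0.83).

Where does the transition state lie? The transition state comes at 51% of the stretch of the path in which the bonds change. The blind forecast that the transition state would be early does not hold: the two breaking bonds have made 55% of their change in bond order at the transition state, on average: by that measure (under 40% early, over 60% late) it is central; where it lies on the way, in per cent of the stretch, is another measure.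

Do C1-C8 and C3-O4 change together or one after the other? C3-O4 reaches half of its change at 39% of the stretch of the path in which the bonds change, and C1-C8 reaches half of its change at 56% of that stretch. C3-O4 is further along than C1-C8 at the transition state. On the sequence, the blind forecast that C3-O4 would change before C1-C8 along the path holds: along the path C3-O4 changes before C1-C8. As for the shape of the path, the forecast that the path would run in one stage holds: along the path the bonds change in one stage.

How high is the barrier? The calculation gives a barrier of 39.9 kcal/mol in electronic energy above the minimum at the reactant end of the path at ωB97M-V/def2-TZVP//B3LYP-D3(BJ)/def2-SVP in the gas phase. The path itself has a barrier of 33.2 kcal/mol in electronic energy above the minimum at the reactant end of the path at B3LYP-D3(BJ)/def2-SVP in the gas phase. The blind forecast of 33.0 kcal/mol for the barrier in electronic energy above the minimum at the reactant end of the path at B3LYP-D3(BJ)/def2-SVP in the gas phase came out 0.2 kcal/mol too low, which counts as a hit.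

Then back to C1-C8 and C3-O4. At 97% of the stretch of the path in which the bonds change the electronic energy at B3LYP-D3(BJ)/def2-SVP in the gas phase is 13.6 kcal/mol above the minimum at the reactant end of the path, with C1-C8 at 2.40 Å (bond order 0.08), C3-O4 at 2.41 Å (0.03). At 97% of that stretch the path is not yet at its end: the energy there lies 21.6 kcal/mol above the minimum at the product end of the path. The step as a whole comes out with a -8.0 kcal/mol reaction energy in electronic energy between the minima at the two ends of the path at B3LYP-D3(BJ)/def2-SVP in the gas phase.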